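Let us put the reaction on the board: `c1cc(OC)ccc1CNC(c1[c:3](c2c(cccn2)cn1)[O-:9])=O.[CH3:2][Cl:8]>>c1cc2cnc([c:3]([O:9][CH3:2])c2nc1)C(NCc1ccc(OC)cc1)=O.[Cl-:8]`. The forecaster reasoned that O9 would attack C2 from the side opposite Cl8 in one step. It thought that the methyl carbon would cost little in the approach. The forecaster judged the nucleophile to be the main issue. It reasoned that the charge on O9 would spread well into an electron-poor bicyclic ring with two pyridine-type nitrogens. The forecaster argued that the neighbouring amide group would add to this by withdrawing electron density. It pictured the nitrogen-bound hydrogen of that amide making an internal contact with O9 that should steady the anion and should partly loosen as O9 turns toward C2. The forecaster concluded that the substrate would be a much weaker, softer nucleophile than a simple alkoxide or plain phenoxide.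

The forecaster expected the saddle point to lie above the separated species in electronic energy. It reasoned that joining two molecules into one transition state would cost much translational and rotational entropy at standard pressure. In the forecaster's view these two costs should add up to the free energy barrier. For the geometry, the forecaster expected C2-Cl8 to be clearly stretched at the saddle point. It expected O9-C2 to stand well longer there than in the product.

Now let us read the drawn atoms ourselves. In the reactants O9 is bonded to C3 and carries the formal negative charge, and C2 bears Cl8. Between the two sides O9-C2 forms and C2-Cl8 breaks.

The step is a halide displacement at carbon by an aryloxide.

A neural network potential named OrbMol v2 supplied the energies and geometries.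

Our ground rules: numbers mean gas-phase free energy (low modes treated after Grimme, 298 K, 1 atm), measured from the separate molecules, unless noted.

How high is the climb? We arrive at a 21.9 kcal/mol barrier. The blind guess of 23.0 kcal/mol for the barrier was 1.1 kcal/mol too high. Across the whole step we write down a reaction energy of 15.4 kcal/mol between the separated, relaxed molecules of both sides. One initial conformer lies behind the barrier.

We turn to the bonds, and here charges and Wiberg bond orders were computed with GFN2-xTB. In the product O9 is bonded to C2, and we note O9-C2 of length 1.46 Å at the product end of the path, while the saddle point has O9-C2 of length 1.89 Å at the transition state. The guess of 1.96 Å for O9-C2 came out 0.07 Å too long. That same structure carries a bond order of 0.48 for O9-C2 and a bond order of 1.26 for C3-O9. On the chlorine side we write a bond order of 0.36 for C2-Cl8. For the distances there, the reactants have C2-Cl8 at 1.81 Å at the reactant end, and the saddle point has C2-Cl8 at 2.40 Å at the transition state. The forecast of 2.15 Å for C2-Cl8 lay 0.25 Å too short. The potential stands in for ωB97M-V with def2-TZVPD. In a polar solvent, which stabilises the halide ion, such an alkylation as a rule runs downhill; the uphill reaction energy holds for the gas phase.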